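What do the two sides of the step `C/[N:2]=[N+:8](\C)[N-:1]c1ccccc1Cl.C[C:5]#[CH:6]>>C[N:2]1[N:8](C)[N:1](c2ccccc2Cl)[CH:6]=[C:5]1C` consist of, and which bonds differ between them?

On the left, `C/[N:2]=[N+:8](\C)[N-:1]c1ccccc1Cl` is a chain of three nitrogens, N2, N8 and N1. N2 carries a methyl group and is double-bonded to N8. N8 carries the second methyl group and a formal positive charge. N1 carries a formal negative charge and a phenyl ring with a chlorine on the ring carbon next to the one bonded to N1. Its partner, `[CH:6]#[C:5]C`, is propyne: C5 carries a methyl group, C6 carries a hydrogen, and a triple bond joins them. The step drawn here, read from left to right, is a 1,3-dipolar cycloaddition of an azimine to an alkyne.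

On the right stands one molecule, `C[C:5]1=[CH:6][N:1](c2ccccc2Cl)[N:8](C)[N:2]1C`, with a ring of five atoms, three nitrogens and two carbons, and no formal charge on any atom. N2-C5 is a new bond: it joins the methyl-bearing nitrogen at one end of the chain to the methyl-bearing carbon of the alkyne. N1-C6 is the other new bond: it joins the nitrogen that bears the chlorophenyl ring to the carbon that bears the hydrogen. No pair of atoms loses its bond entirely. N2-N8 drops to a single bond. C5-C6, a triple bond on the left, is a double bond on the right, and C5 keeps its methyl group as a ring substituent beside N2.

By reaction energy is meant the difference between the separate, relaxed molecules of the two sides; the geometries come from B3LYP-D3(BJ)/def2-SVP and stay the same at both levels; the energies are electronic, in the gas phase. This step's reaction energy is -53.3 kcal/mol at M06-2X/def2-TZVP and -56.8 kcal/mol at ωB97M-V/def2-TZVP; that is a shift of -3.5 kcal/mol. Among the 413 steps counted for this class, the median shift is -2.8 kcal/mol, with eight of ten between -3.7 kcal/mol and -1.8 kcal/mol; among those counted, this step lies inside that span. With a further step of this class in hand, the class's rule gives that step's reaction energy at ωB97M-V/def2-TZVP as the one at M06-2X/def2-TZVP less 2.8 kcal/mol, usually to within 1.0 kcal/mol (how far that span reaches from its median); the margin is on the shift between the two levels alone, not on how accurate either level is. This step by the rule: -53.3 kcal/mol less 2.8 kcal/mol comes to -56.1 kcal/mol, where ωB97M-V/def2-TZVP gives -56.8 kcal/mol, a gap of 0.7 kcal/mol, inside the margin.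

How often such an estimate holds was counted on some computed cases of the class; for further cases it may hold less often.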